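`CC(=O)OC[C@:6]1(C(F)(F)F)[CH2:8][C:7](=O)[O:4]1>>CC(=O)OC[C:6](C(F)(F)F)=[O:4].O=[C:7]=[CH2:8]`

`O=[N+]([O-])c1cccc([C@:6]2(C(F)(F)F)[CH2:8][C:7](=O)[O:4]2)c1>>O=[C:7]=[CH2:8].O=[N+]([O-])c1cccc([C:6](C(F)(F)F)=[O:4])c1`

Each of the two reactions drawn here, read from left to right, is a [2+2] cycloreversion of a beta-lactone to a ketene and a carbonyl compound.

The single change between the two structures is the group on C6: an acetoxymethyl group in the acetoxymethyl member, a 3-nitrophenyl group in the 3-nitrophenyl member. In the acetoxymethyl member, a methylene carbon links C6 to the oxygen of an acetate ester. In the 3-nitrophenyl member, a benzene ring is bonded directly to C6 and carries a nitro group at the meta position. Each reactant is a four-membered lactone. Its ring runs from C6 through C8 and C7 to O4 and back to C6. C6 also bears a trifluoromethyl group in both members, C8 is a methylene carbon, C7 is the carbonyl carbon of the lactone, and O4 is the ring oxygen. In both members, two ring bonds break: C8-C6 and O4-C7. The two remaining ring bonds, C8-C7 and C6-O4, each rise to a double bond. The varied group therefore stands on a reacting atom, C6, which loses its bond to C8. One product of both members is ketene, with C7 and C8 as its two carbons. The other is a trifluoromethyl ketone with C6 as its carbonyl carbon and O4 as its oxygen, bearing the acetoxymethyl group in the acetoxymethyl member and the 3-nitrophenyl group in the 3-nitrophenyl member.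

Both members' barriers are counted from the reactant at its lowest located minimum; no structure is optimised anew for either level: the geometries are those of B3LYP-D3(BJ)/def2-SVP; the kind of energy and the medium stay the same throughout: electronic energy, in the gas phase; no lower barrier is named where the two lie within 1.0 kcal/mol.

At M06-2X/def2-TZVP the calculation gives 54.0 kcal/mol for the acetoxymethyl member and 57.2 kcal/mol for the 3-nitrophenyl member: the acetoxymethyl member has the lower one, by 3.2 kcal/mol.

For the acetoxymethyl member the barrier at ωB97M-V/def2-TZVP is 54.3 kcal/mol, for the 3-nitrophenyl member it is 57.4 kcal/mol; between the two lies a gap of 3.1 kcal/mol, the acetoxymethyl member being the lower.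

The change from M06-2X/def2-TZVP to ωB97M-V/def2-TZVP moves the acetoxymethyl member's barrier by +0.3 kcal/mol and the 3-nitrophenyl member's by +0.2 kcal/mol; the 3-nitrophenyl member's barrier less the acetoxymethyl member's makes a gap of +3.2 kcal/mol before the change and of +3.1 kcal/mol after, a move of 0.1 kcal/mol.

With 170 pairs of 138 reactions of this class counted, the median size of a barrier's move is 0.6 kcal/mol, that of a gap's move 0.5 kcal/mol; 0.9 kcal/mol or less holds for eight of ten gaps; the order that is called at M06-2X/def2-TZVP, in 134 pairs, stands at ωB97M-V/def2-TZVP in 115, is turned round in none and is too close to call in 19; this pair is one of those counted.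

With a further pair of the class in view, the gap at ωB97M-V/def2-TZVP is estimated as the gap at M06-2X/def2-TZVP, plus or minus 0.9 kcal/mol in eight cases of ten; the barriers themselves move somewhat further: 0.6 kcal/mol in the median against 0.5 kcal/mol, less than twice as far; the 0.9 kcal/mol comes from the spread of the gaps' moves and holds nothing of the error of either level.

The gap of this pair moves by 0.1 kcal/mol, which lies within the 0.9 kcal/mol of eight in ten; the acetoxymethyl member has the lower barrier at M06-2X/def2-TZVP and at ωB97M-V/def2-TZVP alike: the order holds.

How often such an estimate holds was counted on some computed cases of the class; for further cases it may hold less often.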